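`O=[C:1]=[CH:4]Br.CCOC[CH:6]=[O:7]>>CCOC[C@H:6]1[C@H:4](Br)[C:1](=O)[O:7]1`

`O=[C:1]=[CH:4]F.CCOC[CH:6]=[O:7]>>CCOC[C@H:6]1[C@H:4](F)[C:1](=O)[O:7]1`

The two reactions drawn here belong to one class: read from left to right, each is a [2+2] cycloaddition of a ketene with a carbonyl compound to a beta-lactone.

Both reactions share one partner and one set of bond changes. The shared partner is an aldehyde whose carbonyl carbon C6 carries an ethoxymethyl group and a hydrogen, with O7 as its carbonyl oxygen. The other partner in each case is a ketene: C1 is the central carbon, doubly bonded to its own oxygen and to C4, and C4 carries a hydrogen and a halogen. In the bromo member and in the fluoro member alike, the new bond C4-C6 forms and the new bond C1-O7 forms. C4-C1 drops to a single bond, and C6-O7 drops to a single bond; the drawing shows no bond breaking. The one group that is changed is the halogen: bromine in the bromo member, fluorine in the fluoro member. It stands directly on C4, an atom that gains a bond in the reaction. Each product is a four-membered lactone. Its ring runs from C1 through C4, C6 and O7 back to C1. C1 keeps its exocyclic oxygen as the lactone carbonyl, C4 keeps the halogen, and C6 keeps the ethoxymethyl group.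

Electronic energy and the level B3LYP-D3(BJ)/def2-SVP hold for every barrier here; one set of geometries, from the gas phase, serves both media; the zero of both barriers is the separated molecules; a gap is called only where it is larger than 1.0 kcal/mol.

In the gas phase, the bromo member has a barrier of 13.7 kcal/mol and the fluoro member one of 8.7 kcal/mol: the fluoro member has the lower one, by 5.0 kcal/mol.

In a conductor-like polarizable continuum model of toluene one finds a barrier of 13.7 kcal/mol for the bromo member and of 8.0 kcal/mol for the fluoro member; between the two lies a gap of 5.7 kcal/mol, the fluoro member being the lower.

Set against the gas phase, the conductor-like model of toluene moves the bromo member's barrier by 0.0 kcal/mol and the fluoro member's by -0.7 kcal/mol: the gap (the fluoro member's barrier less the bromo member's) goes from -5.0 kcal/mol to -5.7 kcal/mol and so moves by 0.7 kcal/mol.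

Over 458 counted pairs, made of 356 reactions of this class, the same change of medium moves a barrier by 0.5 kcal/mol in the median and a pair's gap by 0.3 kcal/mol, sizes without sign; eight of ten gaps move by 0.7 kcal/mol or less; among the 335 pairs with a called gap in the gas phase the order is the same in the conductor-like model of toluene for 318, the other way round for none and too close to call for 17; this pair is among those counted.

Should a further pair of this class come up, the estimate of the gap in the conductor-like model of toluene is the gap in the gas phase, to within 0.7 kcal/mol in eight cases of ten; a barrier by itself moves by 0.5 kcal/mol in the median, more than a gap (0.3 kcal/mol) but less than twice as far; the 0.7 kcal/mol comes from the spread of the gaps' moves and holds nothing of the error of the continuum model.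

This pair's own move of the gap, 0.7 kcal/mol, lies within the 0.7 kcal/mol of eight in ten; and the order stands: the lower barrier is the fluoro member's in the gas phase and in the conductor-like model of toluene.

How often such an estimate holds was counted on some computed cases of the class; for further cases it may hold less often.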